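`C[Se@:5](=[O:8])[CH2:2][CH2:4]c1cccc(F)c1`

A methyl group, O8 and the methylene carbon C2 sit on Se5, and C4, next to C2, carries an aryl ring, in `C[Se@:5](=[O:8])[CH2:2][CH2:4]c1cccc(F)c1>>C[Se:5][OH:8].Fc1cccc([CH:4]=[CH2:2])c1`. As drawn, from left to right, this step is a selenoxide syn elimination.

What does each molecule look like? The reactant is a single molecule, with Se5 drawn as a stereocentre. C4 bears H4, a second hydrogen and a benzene ring, with fluorine meta to the ring carbon bonded to C4. The right side holds two molecules. One is a selenenic acid, with the methyl group on Se5 and the former H4 on O8. The other is a fluorostyrene, with the ring on C4 and C2 as the terminal methylene carbon.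

Which bonds change? H4 passes from C4 to O8: H4-C4 breaks and H4-O8 forms. C2-Se5 breaks in the same step. C4-C2 rises to a double bond. The selenium-oxygen bond is drawn double on the left and single on the right.

Barriers are heights above the reactant at its lowest located minimum; nothing was optimised in a solvent model: the gas-phase geometries are kept, and the energy in such a model is computed on them as they are; one level serves throughout, B3LYP-D3(BJ)/def2-SVP, and the energies are electronic.

This step's barrier is 18.3 kcal/mol in the gas phase and 19.6 kcal/mol in a conductor-like polarizable continuum model of acetonitrile; the shift with the change of medium is +1.3 kcal/mol.

Across the 134 steps counted in this class, eight of ten shifts lie from +0.8 kcal/mol to +3.0 kcal/mol, around a median of +2.1 kcal/mol; this step is one of the counted; it lies within that span.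

Turning to a further step of this class, its barrier in the gas phase plus 2.1 kcal/mol stands for the one in the conductor-like model of acetonitrile, the margin being 1.3 kcal/mol, the farthest that the span runs from its median; such a margin leaves the continuum model's own error aside; more than half of the median shift is margin here (1.3 kcal/mol of 2.1 kcal/mol): the direction carries to a further step, the size much less so.

Worked through for this step, 18.3 kcal/mol plus 2.1 kcal/mol equals 20.4 kcal/mol; the barrier computed in the conductor-like model of acetonitrile is 19.6 kcal/mol; the two lie 0.8 kcal/mol apart, inside the margin; had nothing been added, 1.3 kcal/mol would lie between the two.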